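The forecaster could see the two drawn structures, the list of bonds that change, and the method that was to be applied. It could see no energy, no distance and no bond order from the calculation.

What do the structures say? The reactant `N[C:8]1=[N:3][N:1]=[N:6]C1` is a five-membered ring with an amino group on C8. The product `N[C:8]12C[N:6]1[N:1]=[N:3]2` is a bicycle. C8-N6 forms across the ring, and as drawn no bond breaks. The new bond closes a three-membered ring of C8, the methylene carbon and N6, and it leaves a four-membered ring of C8, N6, N1 and N3 beside it. C8-N3 drops to a single bond, N1-N3 rises to a double bond, and N1-N6 drops to a single bond.

How high should the climb be? The forecaster reasoned that two small rings fused to each other would put the product high above the reactant. It reasoned that the double bond at C8 would be given up, and that the amino group would lose the support it draws from that double bond. The forecaster argued that N6 would have to turn its lone pair toward C8, and that this would interrupt the delocalised chain of N3, N1 and N6. The barrier was expected to hold the cost of both rings and of the lost conjugation.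

Where on the path should the saddle point lie? The forecaster reasoned that the transition state would already have to carry the cost of the bicycle, so it should look like the product. It expected a late transition state. The forming bond was expected to stand closer to a finished single bond than to the separation across the reactant ring.

What does the geometry look like? The calculation gives a C8-N6 distance of 1.86 Å at the transition state, set against a C8-N6 distance of 1.52 Å at the product end of the path. The reacting atoms C8 and N6 form a ring of three atoms there with the bridging carbon, and the vibrational analysis gives a single imaginary frequency of 566i cm-1. As for the course of the path, the path runs in one stage.

How far have the bonds moved at that point? For what comes next, charges are IAO charges and bond orders are Wiberg bond orders in the IAO basis, at B3LYP-D3(BJ)/def2-SVP. The calculation finds C8-N6 with a bond order of 0.51 at the transition state, and C8-N6 has made 56% of its change in bond order. Around the four-membered ring it finds C8-N3 with a bond order of 0.95, N1-N3 with a bond order of 1.80 and N1-N6 with a bond order of 1.13.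

What happens to the charge on the two atoms that join? The calculation puts N6 with a charge of -0.17 e at the reactant end of the path and C8 with a charge of 0.25 e. At the saddle point it puts N6 with a charge of -0.38 e at the transition state and C8 with a charge of 0.29 e.

What does the step cost? A convention comes before the answer: energies are given in electronic energy at ωB97M-V/def2-TZVP//B3LYP-D3(BJ)/def2-SVP in the gas phase, unless something else is named, and a barrier is counted from the minimum at the reactant end of the path. The calculation gives a barrier of 65.5 kcal/mol in electronic energy above the minimum at the reactant end of the path at ωB97M-V/def2-TZVP//B3LYP-D3(BJ)/def2-SVP in the gas phase. For the step as a whole it gives a reaction energy of 54.8 kcal/mol in electronic energy between the minima at the two ends of the path at ωB97M-V/def2-TZVP//B3LYP-D3(BJ)/def2-SVP in the gas phase.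

Now the guesses, one at a time. On the length of the forming bond: the blind forecast of 1.85 Å for C8-N6 at the transition state came out 0.01 Å too short, which counts as a hit. On the place of the saddle point along the path: the blind forecast that the transition state would be late does not hold: the transition state is central. On the height of the climb: the blind forecast of 55.0 kcal/mol for the barrier in electronic energy above the minimum at the reactant end of the path at ωB97M-V/def2-TZVP//B3LYP-D3(BJ)/def2-SVP in the gas phase came out 10.5 kcal/mol too low.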